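In `CC[N+:8](=[CH2:9])[O-:1].CCS(=O)(=O)[C:6]#[N:2]>>CCS(=O)(=O)[C:6]1=[N:2][CH2:9][N:8](CC)[O:1]1` two bonds have to be made, C9-N2 and O1-C6. As drawn, from left to right, this step is a 1,3-dipolar cycloaddition of a nitrone to a nitrile. No bond disappears outright in the drawing. Partner A is `[CH2:9]=[N+:8]([O-:1])CC`, which bears O1, N8 and C9, and partner B is `CCS(=O)(=O)[C:6]#[N:2]`, which bears N2 and C6.

Bookkeeping from the structures. C9-N8 is drawn double in partner A and drops to a single bond in the product. N2-C6 is drawn triple in partner B and double in the product. N8-O1 is drawn single on both sides, but partner A carries a formal plus on N8 and a formal minus on O1, and the product carries neither. The product is a five-membered ring. Its members, in order, are O1, C6, N2, C9 and N8.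

Neighbours of the reacting atoms: C9 is a methylene end with two hydrogens, N8 holds an ethyl group, and C6 holds the ethylsulfonyl group. N2 has no substituent in partner B.

Open points. Do the new bonds come up along one stretch of path, or is there a stop on the way? How far has each come at the saddle point? Which partner gives electrons? What does it cost to bend each partner into shape? How high is the barrier, and where does the step end?

The path has a single stage. In the optimised saddle point the reacting atoms form a ring of five atoms, with 2.09 Å for C9-N2 and 1.80 Å for O1-C6 at the transition state. For scale, the closed ring has a C9-N2 distance of 1.47 Å at the product end of the path and an O1-C6 distance of 1.35 Å.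

How far has each new bond come? The bond orders are of Wiberg's kind, in the IAO basis and the charges are IAO charges, at B3LYP-D3(BJ)/def2-SVP. The bond order of O1-C6 at the transition state, 0.49, is larger than that of C9-N2, 0.38. As a share of the whole change, C9-N2 has made 37% of its change in bond order at the transition state, and O1-C6 has made 44% of its change in bond order. Among the bonds already present in the partners, the calculation has a bond order of 1.43 for C9-N8, a bond order of 2.41 for N2-C6 and a bond order of 1.10 for N8-O1.

Where between the two ends does this lie? The two forming bonds have made 40% of their change in bond order on average, and the saddle point is central. For the balance of the two new bonds, the calculation gives a synchronicity of 0.91 at the transition state.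

Now the direction of electron flow. Partner A has given up 0.16 e of charge at the transition state, and partner B has taken up 0.16 e of charge at the transition state. Atom by atom, the calculation has N2 with a charge of -0.20 e at the reactant end of the path and N2 with a charge of -0.30 e at the transition state. For O1 it has O1 with a charge of -0.54 e at the reactant end of the path and O1 with a charge of -0.41 e at the transition state. On the frontier orbitals, the gap from the HOMO of partner B to the LUMO of partner A at B3LYP-D3(BJ)/def2-SVP, 8.4 eV, is larger than the gap from the HOMO of partner A to the LUMO of partner B at B3LYP-D3(BJ)/def2-SVP, 4.9 eV.

Now the energies. Barriers are counted from the separated molecules; unless something else is named they are given in enthalpy, in the gas phase, at ωB97M-V/def2-TZVP//B3LYP-D3(BJ)/def2-SVP. What does the bending cost? In the calculation, the electronic distortion energy of partner A at B3LYP-D3(BJ)/def2-SVP in the gas phase, 19.3 kcal/mol, is larger than that of partner B, 8.3 kcal/mol. Set against that, the calculation has an electronic interaction energy of -29.7 kcal/mol between the two distorted partners at the transition state at B3LYP-D3(BJ)/def2-SVP in the gas phase.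

How high is the step itself? The calculation gives a barrier of 5.1 kcal/mol in enthalpy above the separated molecules at ωB97M-V/def2-TZVP//B3LYP-D3(BJ)/def2-SVP in the gas phase.

And where does it end? The closed ring comes with a reaction energy of -30.8 kcal/mol in enthalpy between the separate, relaxed molecules of the two sides at ωB97M-V/def2-TZVP//B3LYP-D3(BJ)/def2-SVP in the gas phase.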